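`[CH:2]#[N+:4][O-:3].CO[C:5]1=[CH:6]CCCC1=O`

The ring to keep in mind has five atoms: C2, N4, O3, C6, C5. Three of them come from one molecule, two from the other, and every bond change of this step lies inside that ring. The whole reaction, for reference: `[CH:2]#[N+:4][O-:3].CO[C:5]1=[CH:6]CCCC1=O>>CO[C@:5]12C(=O)CCC[C@H:6]1[O:3][N:4]=[CH:2]2`.

One molecule is `[CH:2]#[N+:4][O-:3]`, a chain of three heavy atoms. C2 is triple-bonded to N4, N4 carries the formal plus charge and O3 the formal minus charge. The carbon end has no substituent, just one hydrogen on C2.

The other is `CO[C:5]1=[CH:6]CCCC1=O`, a six-membered carbon ring with a ketone and one ring double bond, between C5 and C6. C5 sits directly beside the ketone carbon and bears a methoxy group through its oxygen. C6 bears one hydrogen. Going round from C6, there are three methylene groups, then the ketone carbon, then C5 again.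

Now the step itself. C2-C5 forms and O3-C6 forms in the same step, so C2 ends up on the methoxy-bearing ring carbon and O3 on the ring carbon with the hydrogen. C5-C6 drops to a single bond. C2-N4, drawn triple in the reactant, is drawn double in the product, and the formal charges on N4 and O3 are gone.

The product is `CO[C@:5]12C(=O)CCC[C@H:6]1[O:3][N:4]=[CH:2]2`. Its new five-membered ring runs C5, C2, N4, O3, C6, and it is fused to the six-membered ring, the two rings sharing C5 and C6. The methoxy group stays on C5, which now has four non-hydrogen neighbours: the methoxy oxygen, the ketone carbon, C2 and C6. The ketone stays in the six-membered ring, right next to C5 and outside the new ring. C6 keeps its hydrogen and has O3, C5 and a methylene group as neighbours. The hydrogen on C2 stays there too, on the carbon of the new ring's carbon-nitrogen double bond. C5 and C6 are both drawn as stereocentres.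

51 reactions that we have computed ourselves make up a card of this reaction's class: each, as drawn, a 1,3-dipolar cycloaddition of a nitrile oxide to an alkene, each with a path that joins its two ends; all of them pair a nitrile oxide with a cyclic enone, and vary in the group on the nitrile oxide's carbon and in the group on the double-bond carbon beside the carbonyl carbon of the cyclohexenone. The level is ωB97M-V/def2-TZVP//B3LYP-D3(BJ)/def2-SVP in the gas phase, the energies are electronic, and a barrier counts from the separated molecules. On the card the middle eight tenths of the barriers run from 8.6 kcal/mol to 14.5 kcal/mol, around a median of 12.2 kcal/mol. Tried on its own members, each left out in turn, the median of the others misses the calculated barrier by 2.0 kcal/mol on the mean; 57% of these estimates lie within two kcal/mol. Left out in its turn, this reaction is given 12.1 kcal/mol. The calculation gives a barrier of 17.3 kcal/mol. Against the card's middle eight tenths this barrier lies over the span's upper end. At 5.2 kcal/mol too low, the estimate's miss is larger than the card's mean error of 2.0 kcal/mol. At the saddle point, C2-C5: between 2.12 Å and 2.28 Å in eight of ten of the card's reactions, 2.21 Å by the card's estimate, 2.13 Å in the calculation; O3-C6: between 2.20 Å and 2.56 Å in eight of ten of the card's reactions, 2.33 Å by the card's estimate, 2.26 Å in the calculation. The saddle point is early, judged by how far the bond changes have come.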